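The ring of atoms in which the bonds change, six of them at the saddle point, belongs to this step: `CS[C:7](=[S:1])[O:6][C:3]1([CH3:9])CCCC1>>CS[C:7]([SH:1])=[O:6].C1CC[C:3](=[CH2:9])C1`. The step drawn here, read from left to right, is a Chugaev elimination.

The reactant `CS[C:7](=[S:1])[O:6][C:3]1([CH3:9])CCCC1` is a xanthate ester. Its thiocarbonyl carbon, C7, bears three groups: the sulfur S1, held by a double bond; a methylthio group; and the oxygen O6, held by a single bond. O6 links C7 to C3. The carbon C3 belongs to a saturated five-membered carbocycle, and its four neighbours are O6, the methyl carbon C9 and two methylene groups of that carbocycle. C3 carries no hydrogen of its own, and the oxygen therefore stands on a tertiary carbon. C9 carries three hydrogens, and H9 is the one that changes its partner in the step as drawn. The two ring methylene groups next to C3 carry hydrogens as well, but the drawn step takes its hydrogen from the methyl group.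

Two molecules stand on the right of the arrow. The first, `CS[C:7](=[O:6])[SH:1]`, retains the methylthio group on C7; there C7 bears O6 as a carbonyl oxygen and S1 as a thiol sulfur carrying the former H9. The second, `[CH2:9]=[C:3]1CCCC1`, is methylenecyclopentane, with C3 still in the five-membered carbocycle and C9 as a methylene end.

Between these structures, one bond forms: H9-S1. Two bonds break: H9-C9 and C3-O6. The remaining three bonds on the list change their order: C9-C3 rises to a double bond, O6-C7 rises to a double bond, and C7-S1 drops to a single bond. At the saddle point the reacting atoms stand in a ring that runs from H9 to S1, on to C7, O6, C3 and C9, and back to H9. The bond from C7 to the sulfur of the methylthio group stands on both sides of the arrow, as do the bonds of the carbocycle. C9 retains its two other hydrogens throughout.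

A bond's progress is the share made of its change in Wiberg bond order from end to end of the path; the energies, electronic, in the gas phase, at B3LYP-D3(BJ)/def2-SVP, count from the minimum at the reactant end of the path. 28.7 kcal/mol up to the saddle point, +10.4 kcal/mol from end to end of the path. The saddle point in numbers: H9-S1 1.95 Å (bond order 0.23), H9-C9 1.19 Å (bond order 0.67) and C3-O6 2.33 Å (bond order 0.16). On the mean the three forming and breaking bonds have come 45% of their way at the saddle point; the 61 steps of its class computed alike show a median of 45%, eight of ten between 40% and 51%: this step lies inside that span. These steps split at their median reaction energy, +3.3 kcal/mol: the half with the lower reaction energies has its saddle points at a median of 42%, the other half at 48%: in this class the bonds have come less far at the saddle points of the steps with the lower reaction energies; this step is of the half with the higher reaction energies. Beside two other classes computed alike, from the most downhill on, each with its median reaction energy and the median of how far the bonds have come at its saddle points: an addition of a singlet carbene to an alkyne (a cyclopropene forms), 83 steps: -66.5 kcal/mol, 25%; a Wolff rearrangement, 96 steps: -23.2 kcal/mol, 40%; this step's class, 61 steps: +3.3 kcal/mol, 45%. In this step's class the bonds have come within 6 points of the class's median in eight of ten or more of the steps: so much to allow for on a next step of the class; less far the lower that next step's reaction energy. At the more reliable ωB97M-V/def2-TZVP the median reaction energy for the Wolff rearrangement would be about -33 kcal/mol in place of -23.2 kcal/mol.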